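`C1CC12[CH:2]=[CH:4][CH:9]=[CH:8]2.CCC[CH:7]=[O:1]>>CCC[C@H:7]1[C@@H:2]2C3(CC3)[C@@H:8]([CH:9]=[CH:4]2)[O:1]1`

`C1CC12[CH:2]=[CH:4][CH:9]=[CH:8]2.FC(F)[CH:7]=[O:1]>>FC(F)[C@@H:7]1[C@H:2]2C3(CC3)[C@H:8]([CH:9]=[CH:4]2)[O:1]1`

The pair shown is made of two reactions of a single class: each time, from left to right as drawn, a hetero-Diels-Alder reaction of a diene with a heterodienophile.

One group is changed between the two structures: C7 carries a propyl group in the propyl member and a difluoromethyl group in the difluoromethyl member. On the left-hand side of each reaction stand two molecules. One is the same in both members: a five-membered carbon ring with the double bonds C2-C4 and C9-C8, whose fifth ring atom, bonded to C2 and C8, also belongs to a three-membered ring. The other is an aldehyde, with C7 double-bonded to O1. On the right-hand side stands one bridged molecule. It has two bonds that the left-hand side lacks: C2-C7 and C8-O1 are new, and they close a six-membered ring of C2, C7, O1, C8, C9 and C4. The three double bonds of the left-hand side are gone: C2-C4, C9-C8 and C7-O1 each drop to a single bond. C4-C9 rises to a double bond. The changed group is bonded directly to C7 on both sides: on the left-hand side C7 is one end of the carbonyl group, and on the right-hand side it is a ring atom bonded to C2 and O1.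

The structures of reactants and products were optimised once, at B3LYP-D3(BJ)/def2-SVP, and both levels use them; neither the kind of energy nor the medium changes: each number is an electronic reaction energy in the gas phase; a difference of 1.0 kcal/mol or less is too close to call; above that, the lower reaction energy is the more negative or less positive one; right-hand side less left-hand side, taken between the separate, relaxed molecules of the two sides: that is either member's reaction energy.

The reaction energies at B3LYP-D3(BJ)/def2-SVP are -4.1 kcal/mol (the propyl member) and -13.0 kcal/mol (the difluoromethyl member); the difluoromethyl member's reaction energy is the lower of the two, by 8.9 kcal/mol.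

At ωB97M-V/def2-TZVP, -6.9 kcal/mol is computed as the reaction energy of the propyl member, -15.0 kcal/mol as that of the difluoromethyl member: the difluoromethyl member is lower in reaction energy by 8.1 kcal/mol.

The difference, the difluoromethyl member's reaction energy less the propyl member's, is what a formal exchange would cost or give: the difluoromethyl member's reaction forwards together with the propyl member's backwards.

The step from B3LYP-D3(BJ)/def2-SVP to ωB97M-V/def2-TZVP changes the reaction energy of the propyl member by -2.8 kcal/mol and that of the difluoromethyl member by -2.0 kcal/mol; that takes the difference from -8.9 kcal/mol to -8.1 kcal/mol: a change of 0.8 kcal/mol.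

The count for this class covers 1,499 pairs built from 1,358 reactions: the median shift of a reaction energy is 1.3 kcal/mol in size, the median change of a difference 0.5 kcal/mol; eight in ten differences change by 1.3 kcal/mol or less; of 1,075 pairs with a lower member at B3LYP-D3(BJ)/def2-SVP, that member is still the lower at ωB97M-V/def2-TZVP in 960, the other one in 2, and the call is too close in 113; this pair is one of the pairs counted for the class.

In the case of one more pair from this class, estimate the difference at ωB97M-V/def2-TZVP by the one at B3LYP-D3(BJ)/def2-SVP; eight times out of ten the two lie within 1.3 kcal/mol; of the 1,075 ranked pairs the ranking survives in 960; a difference changes by 0.5 kcal/mol in the median, a reaction energy on its own shifts by 1.3 kcal/mol: at least twice as much; the accuracy of either level is not what these counts test.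

The rule, applied to this pair, misses by 0.8 kcal/mol, within the 1.3 kcal/mol allowed; the difluoromethyl member stays the lower member, at B3LYP-D3(BJ)/def2-SVP and at ωB97M-V/def2-TZVP.

How often such an estimate holds was counted on some computed cases of the class; for further cases it may hold less often.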